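At the reactant end of the path no bond has started to change, and two separate molecules lie side by side. The step as drawn is `COC(=O)[c:2]1c(=O)o[cH:6][cH:8][cH:9]1.C[C:5](Br)=[CH2:4]>>COC(=O)[C@:2]12C(=O)O[C@H:6]([CH:8]=[CH:9]1)[CH2:4][C@:5]2(C)Br`.

As drawn, from left to right, this step is a Diels-Alder reaction of a 2-pyrone with an alkene.

What is the ring molecule? It is a six-membered ring of five carbons and one oxygen. Walking round it from C2, the path passes the ring carbonyl carbon, then the ring oxygen, then C6, C8 and C9, and so returns to C2. The carbonyl carbon and the oxygen make the ring a cyclic ester. Written with localised bonds, the ring has double bonds at C2-C9 and C8-C6, with the single bond C9-C8 between them.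

What is the alkene? It has three carbons. C4 is a methylene end, joined by a double bond to C5, and C5 also carries a methyl group and a bromine atom.

What stands at the four reacting atoms? C2 carries a methyl ester group, is bonded to the ring carbonyl carbon and has no hydrogen. C6 carries one hydrogen and is bonded to the ring oxygen. C5 carries the methyl group and the bromine atom. C4 carries two hydrogens and no other group.

Which bonds form and which break? Two bonds form: C2-C5 and C6-C4. The ester-bearing carbon thus meets the bromine-bearing carbon, and the oxygen-bearing carbon meets the methylene end. No bond breaks outright, and no atom leaves either molecule.

What becomes of the double bonds? C5-C4 drops to a single bond. In the ring, C2-C9 and C8-C6 each drop to a single bond, and C9-C8 rises to a double bond.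

What does the product look like? It is a bridged bicycle with C2 and C6 as bridgeheads. Three bridges of two atoms each link them: the carbonyl carbon and oxygen of the lactone, the alkene carbons C9 and C8, and the saturated pair C5 and C4. C2, C9, C8, C6, C4 and C5 form a ring of six carbons. C2 is now bonded to four carbons, among them the ester carbon and C5. C5 is bonded to three carbons and the bromine atom, so neither of these two neighbours carries a hydrogen.

Energies are electronic, at B3LYP-D3(BJ)/def2-SVP in the gas phase, counted from the complex of the two partners; how far a bond has come means the share made of its change in Wiberg bond order between the path's two ends. 24.3 kcal/mol up to the saddle point, -13.9 kcal/mol from end to end of the path. The saddle point has C2-C5 at 2.63 Å (bond order 0.22) and C6-C4 at 1.94 Å (bond order 0.52).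

On the mean the two forming bonds have come 38% of their way at the saddle point; the 181 steps of its class computed alike show a median of 40%, eight of ten between 37% and 43%: this step lies at the lower edge of that span, within a point of its end. Up to a reaction energy of -14.4 kcal/mol, their median, these steps make up the more downhill half, with saddle points at a median of 40%; the other half at 41%: within a point of each other: in this class the two halves do not part; this step is of the less downhill half. Its class beside two others computed alike, in the order of their median reaction energies; each gives that median and the median of how far the bonds have come at the saddle points: 204 steps of the kind a 1,3-dipolar cycloaddition of an azide to an alkyne: -66.6 kcal/mol, 22%; this step's own class, 181 steps: -14.4 kcal/mol, 40%; 35 steps of the kind a [2+2] cycloreversion of a cyclobutanone to a ketene and an alkene: +22.7 kcal/mol, 52%. Eight of ten or more of the steps of this step's class keep within 3 points of its median; allow for as much on a next step of the class. With the geometries unchanged, a better level, ωB97M-V/def2-TZVP, gives this step a reaction energy of -21.8 kcal/mol. At ωB97M-V/def2-TZVP the median reaction energy for this step's class would be about -21 kcal/mol in place of -14.4 kcal/mol.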